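Look at the groups on the reacting atoms as you read the reaction as drawn: `CC(=O)[CH:9]=[N+:1]=[N-:6].CS(=O)(=O)[C:4]#[N:3]>>CC(=O)[C@H:9]1[N:1]=[N:6][N:3]=[C:4]1S(C)(=O)=O`. The step drawn here, read from left to right, is a 1,3-dipolar cycloaddition of a diazo compound to a nitrile. What sits at C9? An acetyl group and one hydrogen, and C9 is double-bonded to N1. And at C4? A methylsulfonyl group, joined through sulfur, with C4 triple-bonded to N3. On the left you have two molecules: `CC(=O)[CH:9]=[N+:1]=[N-:6]`, the diazo compound, whose chain C9, N1, N6 carries a positive formal charge on N1 and a negative one on N6, and `CS(=O)(=O)[C:4]#[N:3]`, the nitrile. On the right you have one molecule, `CC(=O)[C@H:9]1[N:1]=[N:6][N:3]=[C:4]1S(C)(=O)=O`: a neutral five-membered ring of two carbons and three nitrogens, running C9, N1, N6, N3, C4. Which bonds are new? Two: C9-C4 forms between the two carbons, and N6-N3 forms between the two nitrogens. Which are gone? No link between atoms is lost outright: C9-N1 drops to a single bond, and C4-N3, triple in the nitrile, is double in the ring. What has C9 become? A ring carbon with four single bonds, to hydrogen, the acetyl carbon, N1 and C4, drawn with one defined configuration. The comparison is of electronic energies in the gas phase; the two levels differ in how the energy is computed, not in the structures: the geometries are those of B3LYP-D3(BJ)/def2-SVP; a reaction energy is the difference between the separate, relaxed molecules of the two sides. The reaction energy of this step is -6.1 kcal/mol at B3LYP/def2-SVP, -14.4 kcal/mol at B3LYP-D3(BJ)/def2-SVP, a shift of -8.3 kcal/mol. For this class (63 counted steps), shifts run from -8.5 kcal/mol to -5.0 kcal/mol in eight cases of ten, with a median of -6.5 kcal/mol; among those counted, this step lies inside that span. As to a further step of the class, take 6.5 kcal/mol off the value at B3LYP/def2-SVP, and the result estimates that step's reaction energy at B3LYP-D3(BJ)/def2-SVP, usually to within 2.0 kcal/mol (how far that span reaches from its median); such a margin covers the move from one level to the other and says nothing of the error left at the second. Worked on this step, -6.1 kcal/mol less 6.5 kcal/mol makes -12.6 kcal/mol, against -14.4 kcal/mol at B3LYP-D3(BJ)/def2-SVP, a gap of 1.8 kcal/mol, inside the margin.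

How often such an estimate holds was counted on some computed cases of the class; for further cases it may hold less often.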